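How much does the barrier of `Cc1cccc([C:5]#[N+:9][S-:4])c1.C[C:6]#[CH:2]>>Cc1cccc(-[c:5]2[n:9][s:4][cH:2][c:6]2C)c1` depend on the level of theory?

Start with the bonds. C5-C6 and S4-C2 are the two that form, and no bond breaks outright. C5-N9 and C6-C2 are drawn as triple bonds on the left and stand as ring bonds on the right. Now look at what carries what. In the first molecule, C5 bears the methylphenyl group and a triple bond to N9, and N9 is bonded to S4. N9 has a formal plus charge and S4 a formal minus charge. In the second molecule, C6 bears a methyl group and C2 a hydrogen. Joining C5 to C6 and S4 to C2 closes a ring. The product as drawn has that ring with five members: one sulfur, one nitrogen and three carbons.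

The step drawn here, read from left to right, is a 1,3-dipolar cycloaddition of a nitrile sulfide to an alkyne.

The saddle point and the minima on both sides were optimised at B3LYP-D3(BJ)/def2-SVP. Every other level here is a single point on those geometries. So three questions are open. What does each single point do to the barrier? How high is the barrier at each level? And what is the energy of the whole step at each?

The level is B3LYP-D3(BJ)/def2-SVP in the gas phase and the energies are given in electronic energy, unless something else is named; a barrier is counted from the separated molecules.

Take the shifts ahead of the barriers themselves, one single-point level at a time. Set against B3LYP-D3(BJ)/def2-SVP, M06-2X/6-311+G(d,p)//B3LYP-D3(BJ)/def2-SVP raises the barrier, counted from the separated molecules, by 4.4 kcal/mol, both in electronic energy in the gas phase. For the second single-point level, set against B3LYP-D3(BJ)/def2-SVP, ωB97X-D/6-311+G(d,p)//B3LYP-D3(BJ)/def2-SVP raises the barrier, counted from the separated molecules, by 4.8 kcal/mol, both in electronic energy in the gas phase.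

Now the barriers themselves, starting from the level of the geometry and keeping the same order. In the calculation, the barrier in electronic energy above the separated molecules in the gas phase, always with the saddle point and the minima on both sides as optimised at B3LYP-D3(BJ)/def2-SVP, comes to 10.1 kcal/mol at B3LYP-D3(BJ)/def2-SVP, 14.5 kcal/mol at M06-2X/6-311+G(d,p) and 14.9 kcal/mol at ωB97X-D/6-311+G(d,p).

That leaves the whole step, from the two separate reactants to the product. For the level of the geometry, the calculation arrives at a -76.2 kcal/mol reaction energy in electronic energy between the separate, relaxed molecules of the two sides at B3LYP-D3(BJ)/def2-SVP in the gas phase. The next single point brings a -75.2 kcal/mol reaction energy in electronic energy between the separate, relaxed molecules of the two sides at M06-2X/6-311+G(d,p)//B3LYP-D3(BJ)/def2-SVP in the gas phase. The remaining one brings a -78.9 kcal/mol reaction energy in electronic energy between the separate, relaxed molecules of the two sides at ωB97X-D/6-311+G(d,p)//B3LYP-D3(BJ)/def2-SVP in the gas phase.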